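What is the barrier of the step `FC(F)[C:2]#[N+:9][S-:1].C[C:4](c1cccs1)=[O:8]>>C[C@:4]1(c2cccs2)[S:1][N:9]=[C:2](C(F)F)[O:8]1`, when one saddle point can be quoted as several numbers?

Two bonds have to form, C2-O8 and S1-C4. O8-C4 drops to a single bond, and C2-N9 drops to a double bond. The terminal sulfur S1 of `FC(F)[C:2]#[N+:9][S-:1]` ends up on the carbonyl carbon C4 of `C[C:4](=[O:8])c1cccs1`, and the carbonyl oxygen O8 ends up on C2, which carries the difluoromethyl group. The product `C[C@@]1(c2cccs2)OC(C(F)F)=NS1` holds a new ring of five atoms. The step drawn here, read from left to right, is a 1,3-dipolar cycloaddition of a nitrile sulfide to a carbonyl group.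

Two questions stay open. How high does the saddle point lie, what kind of energy does that height belong to, and from which starting point is it counted? The level is ωB97M-V/def2-TZVP//B3LYP-D3(BJ)/def2-SVP in the gas phase, the energies are given in electronic energy and a barrier is counted from the separated molecules, unless something else is named. The calculation gives a barrier of 6.1 kcal/mol at ωB97M-V/def2-TZVP//B3LYP-D3(BJ)/def2-SVP in the gas phase, in electronic energy, above the separated molecules.

Now the kinds of energy, beginning with the bare electronic energy. Zero-point energy is the vibrational energy that a molecule retains even in its lowest state. With this term included, the count comes to a barrier of 7.1 kcal/mol at ωB97M-V/def2-TZVP//B3LYP-D3(BJ)/def2-SVP in the gas phase, in electronic energy with zero-point energy, above the separated molecules. Enthalpy is the next kind, and it brings a barrier of 6.6 kcal/mol at ωB97M-V/def2-TZVP//B3LYP-D3(BJ)/def2-SVP in the gas phase, in enthalpy, above the separated molecules. Free energy comes next, and its harmonic form yields a barrier of 20.8 kcal/mol at ωB97M-V/def2-TZVP//B3LYP-D3(BJ)/def2-SVP in the gas phase, in free energy (harmonic, 1 atm), above the separated molecules. At B3LYP-D3(BJ)/def2-SVP in the gas phase, free energy (harmonic, 1 atm) in place of electronic energy raises the barrier, counted from the separated molecules, by 14.7 kcal/mol. The treatment of the low modes is the next change, and it leads to a barrier of 21.3 kcal/mol at ωB97M-V/def2-TZVP//B3LYP-D3(BJ)/def2-SVP in the gas phase, in free energy (low modes after Grimme, 1 atm), above the separated molecules. The standard state remains to be varied, and with the same low modes it leads to a barrier of 19.4 kcal/mol at ωB97M-V/def2-TZVP//B3LYP-D3(BJ)/def2-SVP in the gas phase, in free energy (low modes after Grimme, 1 M), above the separated molecules. The harmonic form returns a barrier of 18.9 kcal/mol at ωB97M-V/def2-TZVP//B3LYP-D3(BJ)/def2-SVP in the gas phase, in free energy (harmonic, 1 M), above the separated molecules.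

From where is the barrier counted? The two partners also form a complex, and that complex is a starting point of its own. From there the calculation finds a barrier of 15.3 kcal/mol at ωB97M-V/def2-TZVP//B3LYP-D3(BJ)/def2-SVP in the gas phase, in electronic energy, above the complex of the two partners. Its free-energy counterpart, low modes included, is a barrier of 16.9 kcal/mol at ωB97M-V/def2-TZVP//B3LYP-D3(BJ)/def2-SVP in the gas phase, in free energy (low modes after Grimme, 1 atm), above the complex of the two partners. Counted from the complex of the two partners the barrier in electronic energy at B3LYP-D3(BJ)/def2-SVP in the gas phase is 12.5 kcal/mol higher than counted from the separated molecules. The depth of the complex is no sharp number here: in a double-zeta basis close partners borrow each other's basis functions, and that lowers both the complex and the transition state by a few kcal/mol against the separated molecules.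

Where does the step lead? The path shows a -18.0 kcal/mol reaction energy at B3LYP-D3(BJ)/def2-SVP in the gas phase, in electronic energy, between the minima at the two ends of the path. It also shows a -29.1 kcal/mol reaction energy at ωB97M-V/def2-TZVP//B3LYP-D3(BJ)/def2-SVP in the gas phase, in electronic energy, between the minima at the two ends of the path.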